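Question: for `O[CH:4]=[CH2:8].C=[CH:3][NH:5]C>>C=[CH:3][CH:4](O)[CH2:8][NH:5]C`, state which bonds change, where the transition state lies on the path, in what sequence the bonds change and how high the barrier is.

Start with the drawn structures. The first partner, `O[CH:4]=[CH2:8]`, carries a hydroxyl group on C4, and C4 is joined by a double bond to the methylene end C8. The second partner, `C=[CH:3][NH:5]C`, has a vinyl carbon C3 that is doubly bonded to an unlabelled methylene end and singly bonded to N5. N5 bears a methyl group and one hydrogen. In the product `C=[CH:3][CH:4](O)[CH2:8][NH:5]C` the vinyl group is kept, but C3 is now attached to C4, and N5 sits on C8. C3-C4 and N5-C8 are the two new bonds. N5-C3 breaks. C4-C8 drops to a single bond. The reacting atoms C3, C4, C8 and N5 make up a ring of four atoms at the transition state.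

What would one expect from the structures alone? The forecaster reasoned that a cyclic reorganisation over four centres in one thermal step is mismatched in its orbitals. It reasoned further that the nucleophilic ends of both partners are the methylene carbons, so that neither new bond would pair a natural nucleophile with a natural electrophile. The forecaster concluded that the barrier should be high. The forecaster pictured the carbon-carbon bond developing first, with the hydroxyl oxygen expected to push electron density toward C4. The nitrogen was then expected to swing from C3 onto C8 only afterwards. The forecaster thought that the transition state would be central, and that the path through it would show two stages, bond formation between the carbons and then migration of the amine.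

Now the calculation, followed from the reactant end. Two conventions are needed beforehand: the level is B3LYP-D3(BJ)/def2-SVP in the gas phase and the energies are given in electronic energy, unless something else is named; a barrier is counted from the complex of the two partners. In addition, the charges are IAO charges and the bond orders are of Wiberg's kind, in the IAO basis.

Look at the four ring atoms where the stretch of bond change opens, and note the two long contacts beside the intact nitrogen-carbon bond: 2% into the stretch of the path in which the bonds change, the electronic energy at B3LYP-D3(BJ)/def2-SVP in the gas phase stands at 29.5 kcal/mol above the complex of the two partners; C3-C4 is 2.45 Å long (bond order 0.04), N5-C8 is 2.47 Å long (0.02), N5-C3 is 1.41 Å long (1.09).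

The next thing to watch is the same three bonds at the top of the profile. There, 45% into that stretch the energy stands at 69.8 kcal/mol; C3-C4 is 1.77 Å long (bond order 0.65), N5-C8 is 1.95 Å long (0.49), N5-C3 is 1.51 Å long (0.91). This point is the saddle point itself: the transition state comes at 45% of the stretch of the path in which the bonds change. Regarding its position, the blind forecast that the transition state would be central holds: judged by how far the bond changes have come, the transition state is central.

How high is the climb? The path's own maximum amounts to a barrier of 69.8 kcal/mol in electronic energy above the complex of the two partners at B3LYP-D3(BJ)/def2-SVP in the gas phase. A single-point energy on the same geometry yields a barrier of 72.1 kcal/mol in electronic energy above the complex of the two partners at ωB97M-V/def2-TZVP//B3LYP-D3(BJ)/def2-SVP in the gas phase. Set against these values, the blind forecast of 48.0 kcal/mol for the barrier in electronic energy above the complex of the two partners at B3LYP-D3(BJ)/def2-SVP in the gas phase was 21.8 kcal/mol too low.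

In what sequence do the bonds change? Along the path C3-C4 changes before N5-C3. For the nitrogen's two bonds, along the path N5-C8 changes before N5-C3. The midpoints locate this on the path: C3-C4 is half changed at 37% of the stretch of the path in which the bonds change, N5-C8 is half changed at 46% of that stretch, and N5-C3 is half changed at 71% of that stretch. On the two forming bonds, the blind forecast that C3-C4 would change before N5-C8 along the path has the numbers leaning in its favour: they put C3-C4 ahead, though not by enough on every measure for a firm call. The forecast that the path would run in two stages does not hold: the path has a single stage.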